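`Brc1ccc([N+:4]([CH-:2][CH:1]=[CH2:6])=[CH2:7])cc1`

Bonds to make and break, by label: what happens to C7-C6, C1-C6, C2-C1 and N4-C7 in `Brc1ccc([N+:4]([CH-:2][CH:1]=[CH2:6])=[CH2:7])cc1>>Brc1ccc([N:4]2[CH:2]=[CH:1][CH2:6][CH2:7]2)cc1`? The step drawn here, read from left to right, is a 1,5-electrocyclisation of a C-vinyl azomethine ylide.

Start with the reactant. It is an open chain built around one nitrogen, N4, with a formal plus charge on N4 and a formal minus charge on C2, so the molecule as a whole is neutral. N4 carries three groups: a para-bromophenyl ring, C2 and C7. N4-C7 is drawn as a double bond, and C7 is a methylene end with two hydrogens. C2 has one hydrogen and a single bond to C1. C1 also has one hydrogen, and C1-C6 is drawn as a double bond, with C6 as another methylene end. C1 and C6 are the vinyl group on C2. Read along the chain, the atoms run C7, N4, C2, C1, C6, with a methylene end at each terminus.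

Now the changes. C7-C6 forms, and it is the one new bond; no bond breaks. C7 and C6 are the two termini of that chain, so a ring closes. N4-C7 drops to a single bond. C1-C6 drops to a single bond. C2-C1 rises to a double bond.

What is new in the product is a five-membered ring of N4 and four carbons, with its one double bond attached to N4 through C2. N4 now bears no formal charge, and neither does C2. The para-bromophenyl ring remains on N4, with its bromine in place.

Both barriers are electronic energies in the gas phase, counted from the reactant at its lowest located minimum, on geometries from B3LYP-D3(BJ)/def2-SVP. 8.8 kcal/mol at M06-2X/def2-TZVP, 7.3 kcal/mol at ωB97M-V/def2-TZVP: this step's barrier moves by -1.5 kcal/mol between the two. The class's own record, 93 steps computed alike: a median move of -1.6 kcal/mol, eight of ten from -2.4 kcal/mol to -1.4 kcal/mol: this step lies inside that span. The barrier at M06-2X/def2-TZVP with the class's median added came within 0.8 kcal/mol of the barrier at ωB97M-V/def2-TZVP in eight of ten or more of these steps: allow for as much on a next step of the class. For this step too the sum came within the allowance: 7.2 kcal/mol, 0.1 kcal/mol from its barrier at ωB97M-V/def2-TZVP; taken as it is, the barrier at M06-2X/def2-TZVP misses that at ωB97M-V/def2-TZVP by 1.5 kcal/mol; this step is one of the 93 steps counted.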